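`C=C(c1ccc(C)cc1)/[CH:5]=[CH:2]\[CH:3]=[CH:1]/[CH3:8]`

Start with the groups. C8 is a methyl carbon at the end of a chain of five carbons, and it carries H8. Its neighbour C1 bears one hydrogen, and so do C3 and C2. C5, at the other end of the chain, bears one hydrogen and a carbon with a methylene end and a tolyl ring.

Here is the step as drawn: `C=C(c1ccc(C)cc1)/[CH:5]=[CH:2]\[CH:3]=[CH:1]/[CH3:8]>>C=C(c1ccc(C)cc1)[CH2:5]/[CH:2]=[CH:3]\[CH:1]=[CH2:8]`. H8 leaves C8 and lands on C5. H8-C5 forms. H8-C8 breaks. C8-C1 rises to a double bond, and so does C3-C2. C1-C3 drops to a single bond, and so does C2-C5. As drawn, from left to right, this step is a [1,5]-sigmatropic hydrogen shift.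

How high is the saddle point on this path? Which number do I call the barrier? What happens to that number when I change the kind of energy, and what happens when I change the level? Where does the step end?

I need a reference before I quote anything. Barriers are counted from the reactant at its lowest located minimum; unless something else is named they are given in electronic energy, in the gas phase, at ωB97M-V/def2-TZVP//B3LYP-D3(BJ)/def2-SVP. On that footing the step faces a 39.8 kcal/mol barrier in electronic energy above the reactant at its lowest located minimum at ωB97M-V/def2-TZVP//B3LYP-D3(BJ)/def2-SVP in the gas phase.

Now I walk through the kinds of energy, one rung at a time. The zero-point term comes in. The step then shows a 37.0 kcal/mol barrier in electronic energy with zero-point energy above the reactant at its lowest located minimum at ωB97M-V/def2-TZVP//B3LYP-D3(BJ)/def2-SVP in the gas phase. Next rung. Here the calculation has a 36.1 kcal/mol barrier in enthalpy above the reactant at its lowest located minimum at ωB97M-V/def2-TZVP//B3LYP-D3(BJ)/def2-SVP in the gas phase. Another rung. I write down a 38.1 kcal/mol barrier in free energy (harmonic, 1 atm) above the reactant at its lowest located minimum at ωB97M-V/def2-TZVP//B3LYP-D3(BJ)/def2-SVP in the gas phase. Now the low modes. Their new treatment brings a 37.9 kcal/mol barrier in free energy (low modes after Grimme, 1 atm) above the reactant at its lowest located minimum at ωB97M-V/def2-TZVP//B3LYP-D3(BJ)/def2-SVP in the gas phase.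

One choice remains. The standard state of a free energy for a dissolved species is the reference concentration to which that free energy is referred. With that state, the harmonic route comes to a 38.1 kcal/mol barrier in free energy (harmonic, 1 M) above the reactant at its lowest located minimum at ωB97M-V/def2-TZVP//B3LYP-D3(BJ)/def2-SVP in the gas phase. The low-mode route comes to a 37.9 kcal/mol barrier in free energy (low modes after Grimme, 1 M) above the reactant at its lowest located minimum at ωB97M-V/def2-TZVP//B3LYP-D3(BJ)/def2-SVP in the gas phase.

I walk the same ladder at the geometry's own level. The opening rung there: going from electronic energy to electronic energy with zero-point energy at B3LYP-D3(BJ)/def2-SVP in the gas phase lowers the barrier, counted from the reactant at its lowest located minimum, by 2.9 kcal/mol. For the next rung, going from electronic energy to enthalpy at B3LYP-D3(BJ)/def2-SVP in the gas phase lowers the barrier, counted from the reactant at its lowest located minimum, by 3.7 kcal/mol. And for the top rung, going from electronic energy to free energy (low modes after Grimme, 1 M) at B3LYP-D3(BJ)/def2-SVP in the gas phase lowers the barrier, counted from the reactant at its lowest located minimum, by 2.0 kcal/mol.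

Now I keep the geometries fixed and swap the level. With the saddle point and the minima on both sides kept as optimised at B3LYP-D3(BJ)/def2-SVP, the barrier in electronic energy above the reactant at its lowest located minimum in the gas phase comes to 37.8 kcal/mol at B3LYP-D3(BJ)/def2-SVP, 39.5 kcal/mol at M06-2X/6-31G(d), 36.6 kcal/mol at PBE0-D3(BJ)/def2-TZVP and 39.8 kcal/mol at ωB97M-V/def2-TZVP. I note each shift against the geometry's own level. In electronic energy in the gas phase, the change from B3LYP-D3(BJ)/def2-SVP to M06-2X/6-31G(d)//B3LYP-D3(BJ)/def2-SVP raises the barrier, counted from the reactant at its lowest located minimum, by 1.8 kcal/mol. Then the other one: in electronic energy in the gas phase, the change from B3LYP-D3(BJ)/def2-SVP to PBE0-D3(BJ)/def2-TZVP//B3LYP-D3(BJ)/def2-SVP lowers the barrier, counted from the reactant at its lowest located minimum, by 1.2 kcal/mol.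

Where does the step lead? The step shows a reaction energy in electronic energy between the minima at the two ends of the path at B3LYP-D3(BJ)/def2-SVP in the gas phase that comes to 4.0 kcal/mol. It closes with a reaction energy in electronic energy between the minima at the two ends of the path at ωB97M-V/def2-TZVP//B3LYP-D3(BJ)/def2-SVP in the gas phase that comes to 2.4 kcal/mol.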